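What does the transition state of this step look like, how high does it lie, and how close can a forecast from the drawings alone come?

Let us begin with what the forecaster had in hand. It could see the structures, the bonds that change, the level and the medium, and it could see no number of the calculation.

Here is the step as drawn: `C=C/C=C/[c:7]1o[cH:1][cH:4][cH:3]1.c1coc([CH:8]=[O:6])n1>>C=C/C=C/[C@@:7]12O[C@@H:1]([CH:4]=[CH:3]1)[O:6][C@H:8]2c1ncco1`. As drawn, from left to right, this step is a hetero-Diels-Alder reaction of a diene with a heterodienophile. Partner A is `C=C/C=C/[c:7]1[cH:3][cH:4][cH:1]o1`, which bears C1, C3, C4 and C7, and partner B is `[O:6]=[CH:8]c1ncco1`, which bears O6 and C8.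

Read the drawings slowly. In partner A, C7 and C1 are the two ring carbons next to the ring oxygen, C3 and C4 complete the ring, and C7 carries the open chain with its two double bonds. In partner B, C8 is the carbonyl carbon, double-bonded to O6, and it is attached to a five-membered ring. Two bonds form, C7-C8 and C1-O6. C7-C3 and C4-C1 drop to single bonds, C3-C4 rises to a double bond, and C8-O6 drops to a single bond. In the product the old ring oxygen bridges C7 and C1.

From these drawings the forecaster reasoned that the step would cost partner A the special stability of its ring and would cost partner B its carbonyl double bond. The forecaster argued that this cost would show in the barrier. The forecaster concluded that the transition state would be late for the same reason. The forecaster thought that the ring on C8 would make the carbonyl carbon the electrophilic site. It expected C1-O6 to remain longer than C7-C8 at the transition state.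

That is all the drawings offer; now to the calculation. Energies are given in electronic energy at ωB97M-V/def2-TZVP//B3LYP-D3(BJ)/def2-SVP in the gas phase and a barrier is counted from the separated molecules, unless something else is named. Begin with the frontier orbitals of the two partners, where the gap from the HOMO of partner A to the LUMO of partner B at B3LYP-D3(BJ)/def2-SVP, 3.2 eV, is smaller than the gap from the HOMO of partner B to the LUMO of partner A at B3LYP-D3(BJ)/def2-SVP, 6.0 eV.

How high is the climb? With the saddle point and the minima on both sides kept as optimised at B3LYP-D3(BJ)/def2-SVP, the barrier in electronic energy above the separated molecules in the gas phase comes to 24.7 kcal/mol at B3LYP-D3(BJ)/def2-SVP, 32.4 kcal/mol at B3LYP/6-31G(d), 24.6 kcal/mol at ωB97X-D/def2-SVP, 27.9 kcal/mol at ωB97X-D/def2-TZVP and 23.9 kcal/mol at ωB97M-V/def2-TZVP. The blind forecast of 29.0 kcal/mol for the barrier in electronic energy above the separated molecules at ωB97M-V/def2-TZVP//B3LYP-D3(BJ)/def2-SVP in the gas phase came out 5.1 kcal/mol too high. In the split between the two partners, the 34.2 kcal/mol of electronic energy to distort partner A, the 16.2 kcal/mol of electronic energy to distort partner B and the electronic interaction energy of -25.7 kcal/mol between them add up to the barrier of 24.7 kcal/mol in electronic energy above the separated molecules at B3LYP-D3(BJ)/def2-SVP in the gas phase. On the product side stands a reaction energy that comes to 4.7 kcal/mol in electronic energy between the separate, relaxed molecules of the two sides at ωB97M-V/def2-TZVP//B3LYP-D3(BJ)/def2-SVP in the gas phase.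

Now to the saddle point itself. The path has a single stage. The new carbon-carbon link shows a C7-C8 distance of 2.05 Å at the transition state. The forecast of 2.05 Å for C7-C8 came out exactly right, which counts as a hit. The new carbon-oxygen link shows a C1-O6 distance of 1.72 Å. The forecast of 2.25 Å for C1-O6 came out 0.53 Å too long. For scale, the path ends with a C7-C8 distance of 1.61 Å at the product end of the path and a C1-O6 distance of 1.46 Å.

For what happens to charges and bonds along the way, charges are IAO charges and bond orders are Wiberg bond orders in the IAO basis, at B3LYP-D3(BJ)/def2-SVP. Look at the charge of each partner first: partner A has given up 0.28 e of charge at the transition state, and partner B has taken up 0.28 e of charge at the transition state. Then come the two new bonds, with a C7-C8 bond order of 0.46 at the transition state and a C1-O6 bond order of 0.57. Measured against the whole path, C7-C8 stands at 53% of its change in bond order, and C1-O6 stands at 64% of its change in bond order. On average the two forming bonds stand at 58% of their change in bond order. The pair shows a synchronicity of 0.91 at the transition state. As to the look of the transition state, the blind forecast that the transition state would be late does not hold: the transition state is central.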